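Which bonds have to be made and broken in `C[C:4](=[O:1])[N:8](C)[Si:5](C)(C)c1cccnc1>>C/[C:4]([O:1][Si:5](C)(C)c1cccnc1)=[N:8]\C`? Si5-O1 forms and Si5-N8 breaks.

As drawn, from left to right, this step is a 1,3-shift of a silyl group from nitrogen to oxygen.

What does the reactant carry at the reacting atoms? It is an amide. C4 bears a methyl group, a double bond to O1 and a single bond to N8. O1 is bonded to C4 alone. N8 bears a methyl group and Si5. Si5 bears two methyl groups and a six-membered pyridine ring, attached at a ring carbon that is separated from the ring nitrogen by one further carbon.

What is new in the product? O1 bears Si5 and links it to C4. N8-C4 rises to a double bond and C4-O1 drops to a single bond. N8 has lost its silicon and bears its methyl group and the double bond to C4.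

Barriers from the reactant at its lowest located minimum, in electronic energy, in the gas phase, on geometries optimised at B3LYP-D3(BJ)/def2-SVP.

16.9 kcal/mol at B3LYP-D3(BJ)/def2-SVP, 16.2 kcal/mol at B3LYP-D3(BJ)/def2-TZVP: this step's barrier moves by -0.7 kcal/mol between the two. Over 185 steps of the class, computed alike, that change has a median of -0.5 kcal/mol; its middle eight tenths run from -0.9 kcal/mol to -0.2 kcal/mol: this step lies inside that span. What carries over to a next step computed alike is the barrier at B3LYP-D3(BJ)/def2-SVP plus the class's median, with an allowance of 0.4 kcal/mol, as an estimate of the barrier at B3LYP-D3(BJ)/def2-TZVP: of the steps counted, eight of ten or more bear that out. Left as it stands, this step's 16.9 kcal/mol at B3LYP-D3(BJ)/def2-SVP lies 0.7 kcal/mol from its barrier at B3LYP-D3(BJ)/def2-TZVP; the sum with the median, 16.4 kcal/mol, is 0.2 kcal/mol off, within the allowance. This step is one of the 185 steps counted.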